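`O[CH:6](O)[CH2:7][C:2]1=[N+:3]([CH2-:4])C1`

The bonds that have to be made and broken, C6-C4 and C6-C7, are read off this reaction: `O[CH:6](O)[CH2:7][C:2]1=[N+:3]([CH2-:4])C1>>O[CH:6](O)[CH2:4][N:3]1C[C:2]1=[CH2:7]`. A carbon-carbon bond forms, a carbon-carbon bond breaks, a carbon-carbon single bond becomes a double bond and a carbon-nitrogen double bond becomes a single bond: this step and the other members of its class, steps that start from one molecule, taken from a public data set and computed anew, share this pattern of bonds. The sorting looks at the changing bonds and at which of them share an atom, at nothing beyond in the molecule; the members hold up to 9 non-hydrogen atoms.

The reactant `[CH2-:4][N+:3]1=[C:2]([CH2:7][CH:6](O)O)C1` is built on a three-membered ring of N3, C2 and one unlabelled methylene carbon, with a double bond between N3 and C2. N3 carries the formal positive charge. Outside the ring it bears C4, a methylene carbon with the formal negative charge, and the molecule is neutral overall. C2 has no hydrogen and bears the side chain: C7, a methylene carbon, joined to C6. C6 carries two hydroxyl groups and one hydrogen. Five labelled atoms make up the reacting chain, running C6, C7, C2, N3, C4. In the step, C6-C7 breaks and C6-C4 forms: the carbon with the two hydroxyl groups changes its partner from C7 to C4, the other end of the chain. C2-C7 rises to a double bond. The product `[CH2:7]=[C:2]1C[N:3]1[CH2:4][CH:6](O)O` has no formal charges: the ring bond between N3 and C2 is single, C2 bears C7 as an exocyclic methylene end, and N3 bears C4 as a methylene link to C6.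

The two barriers told here count from the minimum at the reactant end of the path; in this class one molecule passes through the saddle point; all at B3LYP-D3(BJ)/def2-SVP in the gas phase, the geometries and harmonic frequencies too. Zero-point energy is what a molecule's vibrations keep at absolute zero; a barrier takes in its change from starting point to saddle point. -1.7 kcal/mol: that is the correction of this step, whose barrier is 56.8 kcal/mol in electronic energy and 55.1 kcal/mol with zero-point energy. Over 35 counted steps of the class: a median correction of -2.0 kcal/mol, -2.3 kcal/mol to -0.6 kcal/mol for four in five; this step's correction lies inside that range. For a further step of the class: its electronic barrier less 2.0 kcal/mol, margin 1.4 kcal/mol: enough in at least four of five counted steps. On this step the rule predicts 54.8 kcal/mol, the calculation finds 55.1 kcal/mol, 0.3 kcal/mol away, inside the margin.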